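`FC(F)(F)[C:2]([O:3][C@@H:5](c1cccc(Cl)c1)[CH:9]=[CH2:8])=[NH:4]`

Start with the two bonds that are made and broken, N4-C8 and O3-C5, and find them in the reaction as drawn: `FC(F)(F)[C:2]([O:3][C@@H:5](c1cccc(Cl)c1)[CH:9]=[CH2:8])=[NH:4]>>FC(F)(F)[C:2](=[O:3])[NH:4][CH2:8]/[CH:9]=[CH:5]/c1cccc(Cl)c1`. Where do they sit? N4 is the nitrogen doubly bonded to C2, and C8 is the end carbon of the C9-C8 double bond. O3 links C2 to C5, and C5 carries the chlorophenyl ring. Walk along the chain: N4, C2, O3, C5, C9, C8. That is six atoms, and the new bond joins the two ends. As drawn, N4-C8 forms and O3-C5 breaks, C2-O3 rises to a double bond, N4-C2 drops to a single bond, C5-C9 rises to a double bond and C9-C8 drops to a single bond. The trifluoromethyl group stays on C2 from start to finish.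

As drawn, from left to right, this step is a [3,3]-sigmatropic rearrangement of an allylic imidate to an amide (the Overman type).

You now need a saddle point. It was optimised at B3LYP-D3(BJ)/def2-SVP in the gas phase, along with the minima on both sides, and there the reacting atoms form a ring of six atoms, a chair. Every other level is a single point on those geometries. So what is open? How high is the barrier at the geometry's own level? What do you get at M06-2X/6-311+G(d,p), and what at PBE0-D3(BJ)/def2-TZVP?

The level is B3LYP-D3(BJ)/def2-SVP in the gas phase, the energies are given in electronic energy and a barrier is counted from the reactant at its lowest located minimum, unless something else is named. Take the geometry's own level, and the calculation gives a barrier that comes to 27.8 kcal/mol in electronic energy above the reactant at its lowest located minimum at B3LYP-D3(BJ)/def2-SVP in the gas phase. Next, on those same structures, comes a barrier that comes to 34.7 kcal/mol in electronic energy above the reactant at its lowest located minimum at M06-2X/6-311+G(d,p)//B3LYP-D3(BJ)/def2-SVP in the gas phase. The remaining single point yields a barrier that comes to 29.8 kcal/mol in electronic energy above the reactant at its lowest located minimum at PBE0-D3(BJ)/def2-TZVP//B3LYP-D3(BJ)/def2-SVP in the gas phase.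

And the far end of the path? Set the amide `O=C(NC/C=C/c1cccc(Cl)c1)C(F)(F)F` beside the imidate `C=C[C@@H](OC(=N)C(F)(F)F)c1cccc(Cl)c1`. You start again from the geometry's own level, with a reaction energy that comes to -23.0 kcal/mol in electronic energy between the reactant and the product, each at its lowest located minimum at B3LYP-D3(BJ)/def2-SVP in the gas phase. Then you have a reaction energy that comes to -19.1 kcal/mol in electronic energy between the reactant and the product, each at its lowest located minimum at M06-2X/6-311+G(d,p)//B3LYP-D3(BJ)/def2-SVP in the gas phase. The third entry is a reaction energy that comes to -22.7 kcal/mol in electronic energy between the reactant and the product, each at its lowest located minimum at PBE0-D3(BJ)/def2-TZVP//B3LYP-D3(BJ)/def2-SVP in the gas phase.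

Now return to the barrier. What is the shift against the geometry's own level? Going from B3LYP-D3(BJ)/def2-SVP to M06-2X/6-311+G(d,p)//B3LYP-D3(BJ)/def2-SVP, in electronic energy in the gas phase, raises the barrier, counted from the reactant at its lowest located minimum, by 6.9 kcal/mol. And for the other single point? Going from B3LYP-D3(BJ)/def2-SVP to PBE0-D3(BJ)/def2-TZVP//B3LYP-D3(BJ)/def2-SVP, in electronic energy in the gas phase, raises the barrier, counted from the reactant at its lowest located minimum, by 2.0 kcal/mol.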